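Notes to self on the ring opening of `Cc1cnc(N)o1` to `CC=C=NC(N)=O`. With labels the reaction is `C[c:7]1[o:2][c:4](N)[n:8][cH:6]1>>C[CH:7]=[C:6]=[N:8][C:4](N)=[O:2]`.

Start from what is drawn. The reactant is a five-membered ring made of O2, C4, N8, C6 and C7. C7 carries a methyl group and is bonded to O2 and C6. C4 carries an amino group and lies between O2 and N8. C6 carries H6 and lies between N8 and C7. In the product the ring is gone: C7-O2 breaks, C6-H6 breaks and C7-H6 forms. H6 ends up on the neighbouring carbon, next to the methyl group, and O2 ends up as the oxygen of a carbonyl group on C4, with the amino group still attached there. The chain from C7 through C6 to N8 is drawn with two cumulated double bonds.

What would one expect from the structures alone? The forecaster reasoned that the step should pay for opening a conjugated ring and for cutting a carbon-oxygen bond inside it. It reasoned that the amino group and the methyl group would help somewhat, and that the cumulated product should lie high in energy. The forecaster concluded that the barrier should be large. On the sequence, the forecaster argued that C7 could accept a hydrogen only once its bond to oxygen has gone. The carbon-oxygen bond was therefore expected to stretch first, with H6 expected to swing across only afterwards. The forecaster inferred that the transition state should look like the open product and would be late. It also pictured a path that would run through ring opening and then hydrogen migration as two recognisable stages.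

Now the path itself, from the reactant end. Conventions to keep straight: the level is B3LYP-D3(BJ)/def2-SVP in the gas phase and the energies are given in electronic energy, unless something else is named; a barrier is counted from the minimum at the reactant end of the path. Also, bond orders are Wiberg bond orders in the IAO basis and charges are IAO charges.

The question to carry along is where the ring bond stands while H6 is still attached to C6. A look at the molecule on the upper part of the climb: 75% into the stretch of the path in which the bonds change, the electronic energy at B3LYP-D3(BJ)/def2-SVP in the gas phase stands at 69.8 kcal/mol above the minimum at the reactant end of the path; C7-H6 is 1.74 Å long (bond order 0.16), C6-H6 is 1.15 Å long (0.73), C7-O2 is 2.98 Å long (0.08). For locating the top, the transition state lies at 81% of the stretch of the path in which the bonds change. On the position of the transition state: the blind forecast that the transition state would be late does not hold: judged by how far the bond changes have come, the transition state is central.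

Next, the height of the top. The calculation gives a 70.6 kcal/mol barrier in electronic energy above the minimum at the reactant end of the path at B3LYP-D3(BJ)/def2-SVP in the gas phase. A single-point check on the same geometry gives a 72.3 kcal/mol barrier in electronic energy above the minimum at the reactant end of the path at ωB97M-V/def2-TZVP//B3LYP-D3(BJ)/def2-SVP in the gas phase. On the barrier: the blind forecast of 62.0 kcal/mol for the barrier in electronic energy above the minimum at the reactant end of the path at B3LYP-D3(BJ)/def2-SVP in the gas phase came out 8.6 kcal/mol too low.

Past the top, the thing to watch is H6 and its two carbon partners. Close to the product end of the stretch, 98% into the stretch of the path in which the bonds change, the electronic energy at B3LYP-D3(BJ)/def2-SVP in the gas phase stands at 45.8 kcal/mol above the minimum at the reactant end of the path; C7-H6 is 1.14 Å long (bond order 0.80), C6-H6 is 1.70 Å long (0.09), C7-O2 is 3.13 Å long (0.01).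

How do the bond changes line up along the path? For the ring bond, C7-O2 is half changed at 25% of the stretch of the path in which the bonds change. For the bond that H6 leaves, C6-H6 is half changed at 85% of that stretch. On the sequence: the blind forecast that C7-O2 would change before C6-H6 along the path holds: along the path C7-O2 changes before C6-H6. The new bond to H6 has its own statement: along the path C7-H6 lags behind C7-O2.

Remaining question: how many stages does the path have? On the shape of the path: the blind forecast that the path would run in two stages does not hold: the path runs in one stage.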